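Student: How close can somebody come to the barrier and the transition state of this ring closure from the drawn structures alone?

Let us begin with what the forecaster had in hand. It saw the open-chain reactant `C/[CH:4]=[C:5](\C)[C:8](O)=[CH2:3]` and the ring product `C[C@@H:4]1[CH2:3][C:8](O)=[C:5]1C`, the list of bonds that change, the method and the medium, and the questions to be answered. It saw no energy, no distance and no bond order from the calculation.

The drawing already tells a good deal. The four reacting carbons form a chain, C3 to C8 to C5 to C4, with double bonds drawn at both ends of it. C8 carries the hydroxy group, C5 carries a methyl group, and C4 carries another methyl group and a hydrogen. In the product the two chain ends are joined: C4-C3 forms, and a ring of four atoms results. C8-C3 drops to a single bond, C5-C4 drops to a single bond, and C8-C5 rises to a double bond.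

From there the forecaster reasoned about the energy. It reasoned that trading a pi bond for a sigma bond in a four-membered ring should cost energy overall. The forecaster concluded that the barrier of closure should equal the barrier of the reverse opening plus that cost, and that it should therefore be high. The forecaster thought that the hydroxy group and the methyl group on the inner carbons would change this barrier only slightly. The forecaster argued that a step costing energy should have a transition state resembling the product, so the forming bond would already be fairly short there. Its guesses were thus a barrier, a length for the forming bond, and a late transition state.

Now to the calculation, starting with geometry. At the saddle point the reacting atoms form a ring of four atoms, and the calculation gives a C4-C3 distance of 2.18 Å at the transition state, to be set beside a C4-C3 distance of 1.57 Å at the product end of the path. To follow the electrons we need a convention: the charges are IAO charges and the bond orders are of Wiberg's kind, in the IAO basis, at B3LYP-D3(BJ)/def2-SVP. With it, the calculation gives C4-C3 with a bond order of 0.58 at the transition state, and C4-C3 has covered 57% of the way to its product bond order. The other three bonds of the chain appear as C8-C3 with a bond order of 1.31, C8-C5 with a bond order of 1.47 and C5-C4 with a bond order of 1.30. As for the course of the path, along the path the bonds change in one stage. The chain ends change in charge as well: the calculation gives C3 with a charge of -0.41 e at the reactant end of the path and C4 with a charge of -0.13 e. At the saddle point it gives C3 with a charge of -0.36 e at the transition state and C4 with a charge of -0.07 e.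

Next come the energies, and a word on how they are counted: what follows is electronic energy at M06-2X/def2-TZVP on geometries from B3LYP-D3(BJ)/def2-SVP in the gas phase wherever nothing else is named, with each barrier counted from the minimum at the reactant end of the path. For the climb, the same saddle point gives a barrier in electronic energy above the minimum at the reactant end of the path in the gas phase of 40.1 kcal/mol at B3LYP-D3(BJ)/def2-SVP, 41.0 kcal/mol at ωB97M-V/def2-TZVP and 42.2 kcal/mol at M06-2X/def2-TZVP. For the balance of the whole step the calculation gives a reaction energy of 5.6 kcal/mol in electronic energy between the minima at the two ends of the path at M06-2X/def2-TZVP//B3LYP-D3(BJ)/def2-SVP in the gas phase.

That leaves the verdicts, item by item. On the barrier: the blind forecast of 43.0 kcal/mol for the barrier in electronic energy above the minimum at the reactant end of the path at M06-2X/def2-TZVP//B3LYP-D3(BJ)/def2-SVP in the gas phase came out 0.8 kcal/mol too high, which counts as a hit. On the length of the forming bond: the blind forecast of 2.15 Å for C4-C3 at the transition state came out 0.03 Å too short, which counts as a hit. On the position of the transition state along the path: the blind forecast that the transition state would be late does not hold: this is a central transition state.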